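Problem. Take the reaction `C[CH:6]1C[C:4]1(C)[NH2:7].[O:9]=[CH2:2]>>[H]/[N:7]=[C:4](/C)C[CH:6](C)[CH2:2][OH:9]`, an aminocyclopropane plus formaldehyde giving one open-chain product. How high is the barrier, and which of the two forming bonds, C6-C2 or O9-H7, is further along at the transition state? Answer in the following convention. Bond orders (Wiberg, IAO basis) and IAO charges are ours, at B3LYP-D3(BJ)/def2-SVP on the geometries of the RGD1 data set. The saddle point and the energies are that set's own: electronic energies at B3LYP-D3/TZVP in the gas phase, each side as the set optimised it, each molecule on its own. The set assigned the saddle point to this reaction with a trained classifier, and it reports no path followed from it at a DFT level.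

Solution. Read the structures. In the reactant, C6 and C4 are neighbours in a three-membered ring, and C4 carries a methyl group and the amino nitrogen N7, which holds H7. The other reactant is the carbonyl pair C2 and O9. In the product the small ring is gone: C6 is bonded to C2, O9 holds the former H7, and N7 is doubly bonded to C4. So C6-C2 forms, O9-H7 forms, C6-C4 breaks and N7-H7 breaks. C4-N7 rises to a double bond and C2-O9 drops to a single bond. The reacting atoms C6, C2, O9, H7, N7 and C4 close a ring of six at the transition state.

What does that ring look like? The optimised saddle point has lengths of 2.06 Å for C6-C2 and 1.55 Å for O9-H7 and 2.12 Å for C6-C4 and 1.08 Å for N7-H7 at the transition state.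

How far has each forming bond come? By bond order, C6-C2 has made 54% of its change in bond order, and O9-H7 has made 23% of its change in bond order. For the comparison asked: the bond order of O9-H7 at the transition state, 0.19, is smaller than that of C6-C2, 0.53.

And the hydrogen on its old side? N7-H7 has made 25% of its change in bond order at the transition state, and N7-H7 and O9-H7 are about equally far along at the transition state.

How even is the whole change? The calculation finds a synchronicity of 0.70 at the transition state.

How high is the climb? The computed result is a 22.5 kcal/mol barrier above the separate reactants. Between the two sides stands a -35.8 kcal/mol reaction energy. The way back has a reverse barrier of 58.3 kcal/mol above the product.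

In short: a barrier of 22.5 kcal/mol above the separate reactants at B3LYP-D3/TZVP; C6-C2 further along than O9-H7 at the transition state.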